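Start with the drawing: `C[CH2:3][OH:8].COC[C:7](c1ccc(Br)cc1)=[O:5]>>C[CH:3]=[O:8].COC[C@H:7](c1ccc(Br)cc1)[OH:5]`. On the left, C3 carries a methyl group, the hydrogen H3 and the oxygen O8, and O8 carries the hydrogen H8. C7 is a carbonyl carbon, double-bonded to O5, and it bears a methoxymethyl group and a para-bromophenyl ring. As drawn, from left to right, this step is an uncatalysed transfer of two hydrogens from an alcohol to a carbonyl group.

Now compare the two sides, and you see that H3 moves from C3 to C7 and H8 moves from O8 to O5. So H3-C3 and O8-H8 break, H3-C7 and H8-O5 form, C3-O8 rises to a double bond and C7-O5 drops to a single bond.

What would you forecast from the structures alone? The forecaster pictured both hydrogens crossing in one cyclic arrangement, through a single saddle with no intermediate; the path should therefore run in one stage. It reasoned that the motion of H3 between two carbons would be expensive and that the motion of H8 between two oxygens would be cheap; H8-O5 should therefore change before H3-C3. The barrier should owe its height to the cost of breaking H3-C3 and to forcing the atoms into that cyclic arrangement. The transition state should sit near the middle of the path.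

Now to the calculation. The level is B3LYP-D3(BJ)/def2-SVP in the gas phase, the energies are given in electronic energy and a barrier is counted from the complex of the two partners, unless something else is named. Bond orders are Wiberg bond orders in the IAO basis.

Keep your eye on H3 and H8. At 26% of the stretch of the path in which the bonds change, the electronic energy at B3LYP-D3(BJ)/def2-SVP in the gas phase is 20.3 kcal/mol above the complex of the two partners, with H3-C7 at 1.68 Å (bond order 0.12), H8-O5 at 1.47 Å (0.17), H3-C3 at 1.12 Å (0.81), O8-H8 at 0.99 Å (0.71).

Where does the transition state lie? The transition state comes at 48% of the stretch of the path in which the bonds change. The blind forecast that the transition state would be central holds: judged by how far the bond changes have come at the transition state, 52% on average (under 40% early, over 60% late), the transition state is central; the per cent of the stretch says where it lies on the way, which is another measure.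

How high is that saddle? The calculation has a barrier that comes to 36.7 kcal/mol above the complex of the two partners, in electronic energy at ωB97M-V/def2-TZVP//B3LYP-D3(BJ)/def2-SVP in the gas phase. Beside it stands a barrier that comes to 33.4 kcal/mol above the complex of the two partners, in electronic energy at B3LYP-D3(BJ)/def2-SVP in the gas phase. The blind forecast of 41.0 kcal/mol for the barrier in electronic energy above the complex of the two partners at B3LYP-D3(BJ)/def2-SVP in the gas phase lies 7.6 kcal/mol over the calculated value.

Do H8-O5 and H3-C7 change together or one after the other? Along the path H8-O5 and H3-C7 change together. The blind forecast that H8-O5 would change before H3-C3 along the path stays open: the calculation does not settle it.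

And the shape of the whole path? The forecast that the path would run in one stage holds: the path has a single stage.

Beyond the saddle, look at H3-C3 and O8-H8. At 98% of the stretch of the path in which the bonds change, the electronic energy at B3LYP-D3(BJ)/def2-SVP in the gas phase is 18.6 kcal/mol above the complex of the two partners, with H3-C7 at 1.11 Å (bond order 0.84), H8-O5 at 0.98 Å (0.77), H3-C3 at 1.80 Å (0.07), O8-H8 at 1.67 Å (0.10). At 98% of that stretch the path is not yet at its end: the energy there lies 13.3 kcal/mol above the minimum at the product end of the path. The calculation closes with a 5.3 kcal/mol reaction energy between the minima at the two ends of the path, in electronic energy at B3LYP-D3(BJ)/def2-SVP in the gas phase.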